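Student: If I quote a barrier for this fragmentation, how does the number depend on the level at which it is taken?

Tutor: Start with the molecule itself, `[H]/N=C\N(C)C[CH2:9][CH:2](O)[OH:4]`. C2 carries two hydroxyl groups, one of them through O4, and it also carries H2. Its remaining neighbour is the methylene carbon C9, which leads through one further methylene group to a nitrogen that bears a methyl group and the formamidine carbon. Now read the products, `[H]/[O+:4]=[C-:2]\O` and `[H]/N=C\N(C)C[CH3:9]`. The chain ends in a methyl group made from C9, and C2 leaves with its two oxygen atoms alone. So C2-C9 breaks, C2-H2 breaks, and C9-H2 forms: the hydrogen moves from one carbon to its direct neighbour while the link between these carbons is cut. At the saddle point C2, H2 and C9 form a three-membered ring of reacting atoms, and O4 stands outside that ring. In the drawn fragment C2-O4 gains double-bond character, with formal charges on both atoms.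

The saddle point and the minima on both sides of it were optimised at B3LYP-D3(BJ)/def2-SVP, and every other level is a single point on those geometries. Before any number, the convention: energies are given in electronic energy at B3LYP-D3(BJ)/def2-SVP in the gas phase, unless something else is named, and a barrier is counted from the minimum at the reactant end of the path.

How high is the climb, and what does it cost to end at the two fragments? For the climb the calculation finds a barrier of 77.2 kcal/mol in electronic energy above the minimum at the reactant end of the path at B3LYP-D3(BJ)/def2-SVP in the gas phase. Between the ends of the path there is a reaction energy in electronic energy between the minima at the two ends of the path at B3LYP-D3(BJ)/def2-SVP in the gas phase that comes to 34.4 kcal/mol.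

What does the dispersion term contribute? Leaving it out yields a barrier of 78.1 kcal/mol in electronic energy above the minimum at the reactant end of the path at B3LYP/def2-SVP//B3LYP-D3(BJ)/def2-SVP in the gas phase, and at B3LYP-D3(BJ)/def2-SVP, in electronic energy, the D3(BJ) dispersion term moves the barrier, counted from the minimum at the reactant end of the path, by 0.9 kcal/mol, which counts as about the same.

What do the two levels with the other basis set say? The next level in line has a barrier of 84.6 kcal/mol in electronic energy above the minimum at the reactant end of the path at M06-2X/def2-TZVP//B3LYP-D3(BJ)/def2-SVP in the gas phase. Against the geometry's own level, in electronic energy in the gas phase, the change from B3LYP-D3(BJ)/def2-SVP to M06-2X/def2-TZVP//B3LYP-D3(BJ)/def2-SVP raises the barrier, counted from the minimum at the reactant end of the path, by 7.3 kcal/mol. The same single points come with a reaction energy in electronic energy between the minima at the two ends of the path at M06-2X/def2-TZVP//B3LYP-D3(BJ)/def2-SVP in the gas phase that comes to 35.5 kcal/mol.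

The remaining level returns a barrier of 84.3 kcal/mol in electronic energy above the minimum at the reactant end of the path at ωB97M-V/def2-TZVP//B3LYP-D3(BJ)/def2-SVP in the gas phase. Its single points also provide a reaction energy in electronic energy between the minima at the two ends of the path at ωB97M-V/def2-TZVP//B3LYP-D3(BJ)/def2-SVP in the gas phase that comes to 33.1 kcal/mol. As for the shift, in electronic energy in the gas phase, the change from B3LYP-D3(BJ)/def2-SVP to ωB97M-V/def2-TZVP//B3LYP-D3(BJ)/def2-SVP raises the barrier, counted from the minimum at the reactant end of the path, by 7.0 kcal/mol.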